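`O=[C:3]=[CH:1]Br.FC(F)[CH:8]=[O:7]>>O=[C:3]1[C@H:1](Br)[C@H:8](C(F)F)[O:7]1`

`O=[C:3]=[CH:1]Br.O=[N+]([O-])c1cccc([CH:8]=[O:7])c1>>O=[N+]([O-])c1cccc([C@@H:8]2[C@H:1](Br)[C:3](=O)[O:7]2)c1`

The two reactions shown share their class: either one, taken from left to right as drawn, is a [2+2] cycloaddition of a ketene with a carbonyl compound to a beta-lactone.

One change separates the two: the difluoromethyl member has a difluoromethyl group on C8, the 3-nitrophenyl member a 3-nitrophenyl group there. Left-hand side of each: two separate molecules, a ketene and an aldehyde. Both members start from the ketene with bromine on C1, where C1 is double-bonded to C3 and C3 to its oxygen. In the aldehyde, C8 is double-bonded to O7 and carries the varied group.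

Right-hand side of each: one molecule, a beta-lactone with a four-membered ring. Going round that ring: C3, C1, C8, O7, then back to C3.

What's new on the right: C1-C8 forms, and C3-O7 forms. C1-C3 drops to a single bond, and C8-O7 drops to a single bond.

Now where the varied group sits. C8 is one of the atoms whose bonds change, so the group stands directly on such an atom, on both sides of the arrow. On the right, C8 is a ring atom of the lactone, bonded to C1, O7 and the group. In the difluoromethyl member, the carbon bearing the two fluorines is the atom attached to C8. In the 3-nitrophenyl member, a benzene ring carbon is attached to C8, and the nitro group sits further off, meta to that carbon.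

Lower means further towards the negative; at 1.0 kcal/mol or less apart, two reaction energies are too close to call; the reaction energies compared are electronic ones, for the gas phase; a reaction energy is, for both members, the difference between the separate, relaxed molecules of the two sides, left-hand side subtracted from right-hand side; at neither level is a structure relaxed again: reactants and products stand as optimised at B3LYP-D3(BJ)/def2-SVP.

The difluoromethyl member has a reaction energy of -38.9 kcal/mol at B3LYP-D3(BJ)/def2-SVP, the 3-nitrophenyl member one of -31.7 kcal/mol; the difference comes to 7.2 kcal/mol, and the lower value belongs to the difluoromethyl member.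

At ωB97M-V/def2-TZVP the difluoromethyl member shows a reaction energy of -38.8 kcal/mol, the 3-nitrophenyl member one of -33.2 kcal/mol: a difference of 5.6 kcal/mol, and the difluoromethyl member lies lower.

Run the 3-nitrophenyl member's reaction forwards and the difluoromethyl member's backwards, on paper: the energy of that exchange is the 3-nitrophenyl member's reaction energy less the difluoromethyl member's.

On going from B3LYP-D3(BJ)/def2-SVP to ωB97M-V/def2-TZVP the reaction energy of the difluoromethyl member shifts by +0.1 kcal/mol, the one of the 3-nitrophenyl member by -1.5 kcal/mol: the difference goes from +7.2 kcal/mol to +5.6 kcal/mol, a change of 1.6 kcal/mol.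

Within the class (461 counted pairs from 357 reactions), a reaction energy shifts by 0.8 kcal/mol in the median, a difference by 0.4 kcal/mol (sizes only); eight in ten differences change by 0.9 kcal/mol at most; ranking is possible at B3LYP-D3(BJ)/def2-SVP for 393 pairs: at ωB97M-V/def2-TZVP the ranking comes out the same in 382, opposite in none, too close to call in 11; this pair was itself counted.

If the pair is a new one of this class, the difference at B3LYP-D3(BJ)/def2-SVP serves as the estimate at ωB97M-V/def2-TZVP, to within 0.9 kcal/mol eight times out of ten; of the 393 ranked pairs the ranking survives in 382; single reaction energies are shifted at least twice as much, 0.8 kcal/mol against 0.4 kcal/mol in the median; agreement between the two settings is counted; the accuracy of either level is a separate matter.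

Carried over unchanged, this pair's difference would be off by 1.6 kcal/mol, outside the 0.9 kcal/mol allowed; at B3LYP-D3(BJ)/def2-SVP as at ωB97M-V/def2-TZVP, the lower reaction energy belongs to the difluoromethyl member.

How often such an estimate holds was counted on some computed cases of the class; for further cases it may hold less often.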